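Which bonds have to be made and broken in `C[N-:8][N+:1]#[C:7]C(F)(F)F.C1C[C:4](=[O:9])CCO1>>C[N:8]1[N:1]=[C:7](C(F)(F)F)[O:9][C:4]12CCOCC2`, and where does the barrier of this step stand among those of its class? The step drawn here, read from left to right, is a 1,3-dipolar cycloaddition of a nitrile imine to a carbonyl group. C7-O9 and N8-C4 are the two bonds to be made, and no bond of the drawing is lost outright. C7-N1, a triple bond in the reactant, is a double bond in the product, and O9-C4 drops to a single bond. One reactant, `C[N-:8][N+:1]#[C:7]C(F)(F)F`, is an open chain with N8, N1 and C7 in a row: N8 carries a methyl group and the negative formal charge, N1 in the middle carries the positive formal charge, and C7 carries a trifluoromethyl group. The other reactant, `[O:9]=[C:4]1CCOCC1`, is a six-membered cyclic ketone: C4 is the carbonyl carbon, O9 is its oxygen, each side of C4 holds a methylene group, and the ring oxygen stands across the ring from C4. At the saddle point the reacting atoms form a ring of five atoms. The product is `C[N:8]1[N:1]=[C:7](C(F)(F)F)[O:9][C:4]12CCOCC2`, and its drawing has no formal charge. In it, C4 carries O9, N8 and two methylene groups and belongs to two rings: a five-membered ring with N8, N1, C7 and O9, and the six-membered ring of the ketone. C7 there carries O9 and the trifluoromethyl group beside its double bond to N1. Every structure stays as optimised in the gas phase; a solvent model changes the energy alone; barriers are heights above the separated molecules; one level serves throughout, B3LYP-D3(BJ)/def2-SVP, and the energies are electronic. This step's barrier is 5.1 kcal/mol in the gas phase and 8.7 kcal/mol in a conductor-like polarizable continuum model of acetonitrile, a shift of +3.6 kcal/mol with the change of medium. Among the steps counted for the class, 54 in all, the same change of medium shifts the barrier by +2.9 kcal/mol in the median, and by +1.8 kcal/mol to +4.0 kcal/mol in eight of ten; this step is one of the counted; it lies within that span. Turning to a further step of this class, add 2.9 kcal/mol to its barrier in the gas phase to estimate the one in the conductor-like model of acetonitrile, the margin being 1.1 kcal/mol, the span's greatest distance from the median; such a margin leaves the continuum model's own error aside. Carried out on this step, the rule gives 5.1 kcal/mol plus 2.9 kcal/mol, that is 8.0 kcal/mol, while the conductor-like model of acetonitrile gives 8.7 kcal/mol; the gap, 0.7 kcal/mol, lies inside the margin; the barrier in the gas phase, left as it is, lies 3.6 kcal/mol from the value computed in the conductor-like model of acetonitrile.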